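`Nc1co[cH:2][n:3]1`

Look at two bonds with me: C2-H2 breaks and N3-H2 forms. That is the whole step, written `Nc1co[cH:2][n:3]1>>Nc1c[o+][c-:2][nH:3]1`. You start from `Nc1co[cH:2][n:3]1`, a five-membered ring holding one oxygen and one nitrogen, with an amino group on a ring carbon. C2 is the carbon that stands between the ring oxygen and N3, and it carries H2. Where does H2 end up? On N3, the direct neighbour of C2. The drawing of `Nc1c[o+][c-:2][nH:3]1` then shows a formal negative charge on C2 and a formal positive charge on the ring oxygen, while the amino group and the ring itself are drawn as they were.

Now ask what you want to know about such a hop between neighbouring atoms. How high is the barrier? How much energy separates the two minima? And how far does each answer depend on the level at which it is evaluated? You need a convention for the energies at this point: the level is B3LYP-D3(BJ)/def2-SVP in the gas phase and the energies are given in electronic energy, unless something else is named; a barrier is counted from the minimum at the reactant end of the path. The saddle point and the minima on both sides were optimised there, and every other level is a single point on those structures.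

What does the geometry's own level say about the hop? For the barrier, with the saddle point and the minima on both sides kept as optimised at B3LYP-D3(BJ)/def2-SVP, the barrier in electronic energy above the minimum at the reactant end of the path in the gas phase comes to 76.0 kcal/mol at B3LYP-D3(BJ)/def2-SVP, 75.2 kcal/mol at M06-2X/def2-TZVP and 74.2 kcal/mol at ωB97M-V/def2-TZVP. Between the ends of the path the calculation finds a reaction energy of 33.8 kcal/mol in electronic energy between the minima at the two ends of the path at B3LYP-D3(BJ)/def2-SVP in the gas phase.

Take the next level by name. What is the shift in the barrier? Here, set against B3LYP-D3(BJ)/def2-SVP, M06-2X/def2-TZVP//B3LYP-D3(BJ)/def2-SVP moves the barrier, counted from the minimum at the reactant end of the path, by 0.8 kcal/mol, which counts as about the same, both in electronic energy in the gas phase. For the two minima you get a reaction energy of 32.4 kcal/mol in electronic energy between the minima at the two ends of the path at M06-2X/def2-TZVP//B3LYP-D3(BJ)/def2-SVP in the gas phase.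

One level remains, and for the two minima it yields a reaction energy of 31.7 kcal/mol in electronic energy between the minima at the two ends of the path at ωB97M-V/def2-TZVP//B3LYP-D3(BJ)/def2-SVP in the gas phase. And the barrier there? In this case, set against B3LYP-D3(BJ)/def2-SVP, ωB97M-V/def2-TZVP//B3LYP-D3(BJ)/def2-SVP lowers the barrier, counted from the minimum at the reactant end of the path, by 1.9 kcal/mol, both in electronic energy in the gas phase.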